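The question is how the step `[N-:2]=[N+:4]=[O:3].CCC(=O)[C:5](C)=[CH2:6]>>CCC(=O)[C@:5]1(C)[O:3][N:4]=[N:2][CH2:6]1` runs, bond by bond, and how high its barrier stands.

On one molecule, C5 bears a methyl group and the carbonyl group, whose carbon also carries an ethyl group, while C6 is a methylene end. On the other molecule, O3 and N2 are the two ends of a three-atom chain with N4 in the middle. Partner A is `[N-:2]=[N+:4]=[O:3]`, which bears N2, O3 and N4, and partner B is `[CH2:6]=[C:5](C)C(=O)CC`, which bears C5 and C6. As drawn, from left to right, this step is a 1,3-dipolar cycloaddition of nitrous oxide to an alkene.

Two bonds have to form, O3-C5 and N2-C6. They close the five-membered ring of the product. O3-N4 and C5-C6 each drop to a single bond, and N2-N4 is drawn double on both sides.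

The forecaster reasoned that the three-atom chain would resist bending, and it expected that the penalty for this distortion would push the barrier up. The forecaster thought that the ketone group conjugated with the double bond would make C6 the electrophilic end, and it expected N2 to seek out C6, though it was probably mistaken in taking N2 for the nucleophilic end, which in nitrous oxide is usually the oxygen. On that probably mistaken premise, O3 was thought to be the poorer nucleophile. C5 should be harder to reach since it bears both a methyl group and the acyl group. The forecaster concluded that N2-C6 would be further along than O3-C5 at the transition state, and it expected a short N2-C6 distance and a noticeably longer O3-C5 distance.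

How long are the forming bonds at the transition state? The optimised structure has O3-C5 at 2.17 Å and N2-C6 at 1.92 Å at the transition state. For scale, the product has O3-C5 measuring 1.44 Å at the product end of the path and N2-C6 measuring 1.47 Å. On the carbon-oxygen distance, the blind forecast of 2.40 Å for O3-C5 at the transition state is 0.23 Å longer than the calculated value. The forecast of 2.05 Å for N2-C6 is 0.13 Å longer than the calculated value and counts as a hit.

Charges are IAO charges and bond orders are Wiberg bond orders in the IAO basis, at B3LYP-D3(BJ)/def2-SVP. How far has each forming bond come? O3-C5 has made 29% of its change in bond order at the transition state, and N2-C6 has made 49% of its change in bond order. Along the path O3-C5 lags behind N2-C6. The blind forecast that N2-C6 would be further along than O3-C5 at the transition state holds: N2-C6 is further along than O3-C5 at the transition state. The two forming bonds have made 39% of their change in bond order on average at the transition state, and this is an early transition state. What remains of the old bonds? The structure shows O3-N4 with a bond order of 1.40 at the transition state, C5-C6 with a bond order of 1.43 and N2-N4 with a bond order of 2.07. The path runs in one stage.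

Which partner gives electrons? Partner B has given up 0.15 e of charge at the transition state, and partner A has taken up 0.15 e of charge at the transition state.

How high is the barrier, and where does the step end? Unless something else is named, an energy here is an electronic energy at ωB97M-V/def2-TZVP on geometries from B3LYP-D3(BJ)/def2-SVP in the gas phase and a barrier is counted from the separated molecules. The calculation gives a barrier of 28.4 kcal/mol above the separated molecules, in electronic energy at ωB97M-V/def2-TZVP//B3LYP-D3(BJ)/def2-SVP in the gas phase. The blind forecast of 30.0 kcal/mol for the barrier in electronic energy above the separated molecules at ωB97M-V/def2-TZVP//B3LYP-D3(BJ)/def2-SVP in the gas phase lies 1.6 kcal/mol over the calculated value and counts as a hit. The step ends with a reaction energy of -11.7 kcal/mol between the separate, relaxed molecules of the two sides, in electronic energy at ωB97M-V/def2-TZVP//B3LYP-D3(BJ)/def2-SVP in the gas phase.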